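`Fc1ccccc1[C@@H:8]1[CH2:5][CH:9]=[N:1]1`

The bonds at stake are C5-C8, C5-C9, N1-C8 and C9-N1, in the step `Fc1ccccc1[C@@H:8]1[CH2:5][CH:9]=[N:1]1>>Fc1ccccc1/[CH:8]=[N:1]\[CH:9]=[CH2:5]`. Read from the drawing, C5-C8 breaks, C5-C9 rises to a double bond, N1-C8 rises to a double bond and C9-N1 drops to a single bond. The ring of the reactant is gone in the product, which is an open chain of C8, N1, C9 and C5. The fluorinated benzene ring stands on C8 on both sides of the arrow, and C5 carries two hydrogens on both sides. The step drawn here, read from left to right, is a four-electron ring opening of a 1-azetine.

The drawing leaves several things open. How high is the saddle point between the two ends? From which starting point is that height counted? What becomes of the number when the geometries stay and the level of theory changes? What does a continuum around the molecule do to it? And where does the step end in energy?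

Unless something else is named, an energy here is an electronic energy at ωB97M-V/def2-TZVP on geometries from B3LYP-D3(BJ)/def2-SVP in the gas phase, and a barrier is counted from the reactant at its lowest located minimum. For this step, the calculation finds a barrier in electronic energy above the reactant at its lowest located minimum at ωB97M-V/def2-TZVP//B3LYP-D3(BJ)/def2-SVP in the gas phase that comes to 39.8 kcal/mol. One molecule takes part here. The minimum at the reactant end of the path is a starting point of its own, and from it the step shows a barrier in electronic energy above the minimum at the reactant end of the path at ωB97M-V/def2-TZVP//B3LYP-D3(BJ)/def2-SVP in the gas phase that comes to 39.8 kcal/mol.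

Next comes the level of theory, on geometries left as they are. With the saddle point and the minima on both sides kept as optimised at B3LYP-D3(BJ)/def2-SVP, the barrier in electronic energy above the reactant at its lowest located minimum in the gas phase comes to 35.2 kcal/mol at B3LYP-D3(BJ)/def2-SVP, 37.5 kcal/mol at PBE0-D3(BJ)/def2-TZVP, 40.4 kcal/mol at ωB97X-D/def2-TZVP and 39.8 kcal/mol at ωB97M-V/def2-TZVP. Each of two further levels can be held against the geometry's own. In electronic energy in the gas phase, the change from B3LYP-D3(BJ)/def2-SVP to PBE0-D3(BJ)/def2-TZVP//B3LYP-D3(BJ)/def2-SVP raises the barrier, counted from the reactant at its lowest located minimum, by 2.3 kcal/mol. In electronic energy in the gas phase, the change from B3LYP-D3(BJ)/def2-SVP to ωB97X-D/def2-TZVP//B3LYP-D3(BJ)/def2-SVP raises the barrier, counted from the reactant at its lowest located minimum, by 5.1 kcal/mol.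

Does a continuum around the molecule shift the saddle point against the reactant? Going from the gas phase to a conductor-like polarizable continuum model of acetonitrile at B3LYP-D3(BJ)/def2-SVP, in electronic energy, moves the barrier, counted from the reactant at its lowest located minimum, by 0.1 kcal/mol, which counts as about the same. Going from the gas phase to the SMD (solvation model based on density) continuum model of acetonitrile at B3LYP-D3(BJ)/def2-SVP, in electronic energy, raises the barrier, counted from the reactant at its lowest located minimum, by 1.2 kcal/mol. Going from the gas phase to a conductor-like polarizable continuum model of toluene at B3LYP-D3(BJ)/def2-SVP, in electronic energy, moves the barrier, counted from the reactant at its lowest located minimum, by 0.1 kcal/mol, which counts as about the same. Going from the gas phase to the SMD (solvation model based on density) continuum model of toluene at B3LYP-D3(BJ)/def2-SVP, in electronic energy, raises the barrier, counted from the reactant at its lowest located minimum, by 1.1 kcal/mol.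

Where does the step lead? The step ends with a reaction energy in electronic energy between the minima at the two ends of the path at B3LYP-D3(BJ)/def2-SVP in the gas phase that comes to -6.0 kcal/mol. The path closes with a reaction energy in electronic energy between the minima at the two ends of the path at ωB97M-V/def2-TZVP//B3LYP-D3(BJ)/def2-SVP in the gas phase that comes to -0.2 kcal/mol.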